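Exam question: follow the reaction `Fc1ccc([N:4]=[N+:5]=[N-:2])cc1.CC(=O)O[CH:3]=[CH2:8]>>CC(=O)O[C@@H:3]1[N:4](c2ccc(F)cc2)[N:5]=[N:2][CH2:8]1` along its path, and state where its transition state lies and how high its barrier stands.

Two bonds have to be made, N4-C3 and N2-C8, and none is drawn as breaking. N4-C3 joins the azide nitrogen that carries the fluorinated benzene ring to the alkene carbon that carries the ester oxygen. N2-C8 joins the terminal azide nitrogen to the methylene end of the alkene. In the same step C3-C8 drops to a single bond, and N4-N5 drops to a single bond. N2-N5 is drawn double on both sides, and the formal charges drawn on N5 and N2 are gone from the product. The azide `[N-:2]=[N+:5]=[N:4]c1ccc(F)cc1` brings N4, N5 and N2; the alkene `[CH2:8]=[CH:3]OC(C)=O` brings C3 and C8. N5 stands between N4 and N2 in the azide chain and gains no new partner as drawn.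

The product `CC(=O)O[C@H:3]1[CH2:8][N:2]=[N:5][N:4]1c1ccc(F)cc1` carries a five-membered ring of three nitrogens and two carbons. Around that ring the atoms run C3, N4, N5, N2, C8 and back to C3. The ester group stays on C3, and N4 ends with three single bonds: to the benzene ring, to N5 and to C3.

The step drawn here, read from left to right, is a 1,3-dipolar cycloaddition of an azide to an alkene.

For all that comes next, the level is B3LYP-D3(BJ)/def2-SVP in the gas phase, the energies are given in electronic energy and a barrier is counted from the complex of the two partners, unless something else is named. Bond orders are Wiberg bond orders in the IAO basis. Along the path the bonds change in one stage.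

The pairs to watch along the path are N4 with C3 and N2 with C8. The point at 3% of the stretch of the path in which the bonds change has an electronic energy at B3LYP-D3(BJ)/def2-SVP in the gas phase of 9.3 kcal/mol above the complex of the two partners, with 2.53 Å for N4-C3 (bond order 0.06), 2.52 Å for N2-C8 (0.07).

Where does the transition state lie? The transition state lies at 40% of the stretch of the path in which the bonds change.

How high is the barrier? The climb comes out as an 18.7 kcal/mol barrier above the complex of the two partners, in electronic energy at B3LYP-D3(BJ)/def2-SVP in the gas phase, beside a 23.3 kcal/mol barrier above the complex of the two partners, in electronic energy at ωB97M-V/def2-TZVP//B3LYP-D3(BJ)/def2-SVP in the gas phase.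

How far have the two forming bonds come at the transition state? The two forming bonds have made 35% of their change in bond order at the transition state, on average: by that measure (under 40% early, over 60% late) it is early; where it lies on the way, in per cent of the stretch, is another measure.

What are the lengths and bond orders of N4-C3 and N2-C8 at the transition state? The point at 40% of the stretch of the path in which the bonds change has an electronic energy at B3LYP-D3(BJ)/def2-SVP in the gas phase of 18.7 kcal/mol above the complex of the two partners, with 2.20 Å for N4-C3 (bond order 0.29), 2.07 Å for N2-C8 (0.41).

The point at 40% of that stretch is not the path's end: its energy stands 41.6 kcal/mol above the minimum at the product end of the path. The path as a whole has a reaction energy of -22.9 kcal/mol between the minima at the two ends of the path, in electronic energy at B3LYP-D3(BJ)/def2-SVP in the gas phase.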